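Let us start with the bonds that have to be made and broken, and you can read them from the atom labels of this reaction: `c1ccc([C:6]([CH:3]=[C:1]=[O:5])=[O:7])cc1.CS[C:2]#[CH:8]>>CS[c:2]1[o:7][c:6](-c2ccccc2)[cH:3][c:1](=[O:5])[cH:8]1`. As drawn, from left to right, this step is a [4+2] cycloaddition of an alpha-oxoketene with an alkyne to a 4H-pyran-4-one.

What do you have on the left? One molecule is the alpha-oxoketene. It is built from a ketone carbonyl, C6 double-bonded to O7 with a phenyl ring on C6, and a ketene unit, in which C1 is double-bonded both to C3 and to O5. C6-C3 is the single bond that joins these two parts, and C3 bears a hydrogen. The other molecule is the alkyne, with its triple bond between C2 and C8. A methylsulfanyl group sits on C2, and a hydrogen sits on C8.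

Which bonds are new on the product side? There are two. O7-C2 joins the ketone oxygen to the sulfur-bearing alkyne carbon, and C1-C8 joins the ketene carbon to the alkyne carbon that bears the hydrogen.

And which bonds are gone? No pair of atoms bonded on the left comes apart on the right. What is lost is multiple bonding. O7-C6 drops to a single bond, and C3-C1 drops to a single bond. C6-C3 rises to a double bond. C2-C8, triple on the left, is drawn double on the right.

What is the product, then? It is one six-membered ring with a single oxygen in it. O7 is that ring oxygen, and C1 now carries O5 as the ring's carbonyl group.

Geometries, harmonic frequencies and energies are all computed at B3LYP-D3(BJ)/def2-SVP in the gas phase; the class is one in which two molecules become one; both reaction energies are differences between the separate, relaxed molecules of the two sides, product side less reactant side. The electronic reaction energy of this step, -63.2 kcal/mol, becomes -58.1 kcal/mol with zero-point energy: the correction amounts to +5.1 kcal/mol. Every vibration keeps some energy even at absolute zero, its zero-point energy; where two molecules join, part of their translation and rotation turns into new vibrations, which add to the product side's zero-point energy. Class aside, over 22,029 computed steps in which two molecules become one, none larger than 28 non-hydrogen atoms, +4.5 kcal/mol is the median correction, and from +3.4 kcal/mol to +5.6 kcal/mol lie four in five; so a step of no known class is estimated by its electronic reaction energy plus 4.5 kcal/mol, with 1.1 kcal/mol as the margin. That count is mostly of cycloadditions, though, and a whole class of any kind can lie outside its margin. Set apart as this class, 277 counted steps show a median correction of +5.6 kcal/mol, with +5.1 kcal/mol to +6.2 kcal/mol for four in five; this step lies at the lower end of that range. With the class known, add 5.6 kcal/mol to a further step's electronic reaction energy to get the one with zero-point energy, with a margin of 0.6 kcal/mol (how far that range reaches from its median); what the margin covers is the correction's spread, not the error of a reaction energy. On this step the coarser rule gives -58.7 kcal/mol against -58.1 kcal/mol computed: 0.6 kcal/mol apart, inside the coarser rule's margin of 1.1 kcal/mol. The class's rule, worked likewise: -63.2 kcal/mol plus 5.6 kcal/mol gives -57.6 kcal/mol, 0.5 kcal/mol from the computed -58.1 kcal/mol, inside the class's margin of 0.6 kcal/mol; here the class's rule comes nearer. This step's electronic reaction energy is better taken from ωB97M-V/def2-TZVP, which on the same geometries gives -56.2 kcal/mol.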